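Question: for the addition `C=CC[N+:4](=[CH2:2])[O-:6].C[C:1]([N+](=O)[O-])=[CH2:3]>>C=CC[N:4]1[CH2:2][CH2:3][C@:1](C)([N+](=O)[O-])[O:6]1`, how high is the barrier, how long are the two new bonds at the saddle point, and where on the path does that saddle point lie?

The forecaster thought at once of a cycloaddition in which a three-atom unit adds across a carbon-carbon double bond. As drawn, C2, N4 and O6 stand in a row in one molecule, and C1 and C3 are joined by a double bond in the other. C2-C3 forms and O6-C1 forms, so a five-membered ring of carbon, nitrogen and oxygen atoms closes in the product. C3 is a methylene end, while C1 bears a methyl group and a nitro group. N4 bears an allyl group that takes no part in the change.

The forecaster reasoned that the nitro group would make the alkene a good match for the three-atom unit. The forecaster judged that the three-atom unit, a methylene end next to an allyl-bearing nitrogen, should be open to attack and ready to give electrons. From this pairing it expected a barrier that would be small for this family of reactions. The forecaster assumed that bringing two molecules into one would add a cost in free energy, and its guessed barrier should be read with that cost included.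

For the lengths, the forecaster argued that the unsubstituted methylene end of the alkene would carry the greater part of the accepting orbital. The carbon-carbon bond was therefore expected to be the tighter of the two new contacts at the saddle point. The forecaster thought that the doubly substituted alkene carbon would offer the oxygen a smaller orbital share and less room. The carbon-oxygen contact was accordingly expected to stay longer than the carbon-carbon one.

For the place of the saddle point on the path, the forecaster reasoned that both new bonds would still be long and the pi systems only partly given up. The forecaster concluded that the saddle point should be neither close to the reactants nor close to the product.

Now the calculation, beginning with names: partner A is `C=CC[N+:4](=[CH2:2])[O-:6]`, which bears C2, N4 and O6, and partner B is `[CH2:3]=[C:1](C)[N+](=O)[O-]`, which bears C1 and C3. At the saddle point the reacting atoms form a ring of five atoms, in the exo arrangement. The carbon-carbon contact comes out of the optimised structure as C2-C3 measuring 2.07 Å at the transition state. On that length, the forecast of 2.15 Å for C2-C3 was 0.08 Å too long, which counts as a hit. The second contact is found as O6-C1 measuring 2.24 Å. The forecast of 2.45 Å for O6-C1 was 0.21 Å too long. For scale, the finished ring has C2-C3 measuring 1.53 Å at the product end of the path and O6-C1 measuring 1.38 Å.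

How far have the bonds come? A word on terms is needed here: by bond order is meant the Wiberg bond order in the IAO basis, by charge the IAO charge, at B3LYP-D3(BJ)/def2-SVP. In these terms C2-C3 has made 45% of its change in bond order at the transition state, and O6-C1 has made 24% of its change in bond order. The pi bonds that are being given up appear as C2-N4 with a bond order of 1.34, C3-C1 with a bond order of 1.46 and N4-O6 with a bond order of 1.27. Over both new bonds, on average the two forming bonds stand at 34% of their change in bond order. As to the place of the saddle point on the path, the blind forecast that the transition state would be central does not hold: this is an early transition state.

Electrons also pass between the two molecules: partner A has given up 0.10 e of charge at the transition state, and partner B has taken up 0.10 e of charge at the transition state.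

What remains is the energy, and the convention comes before the values: energies are given in free energy (harmonic, 1 M) at ωB97M-V/def2-TZVP//B3LYP-D3(BJ)/def2-SVP in the gas phase, unless something else is named, and a barrier is counted from the separated molecules. The ring closure as a whole has a reaction energy in free energy (harmonic, 1 M) between the separate, relaxed molecules of the two sides at ωB97M-V/def2-TZVP//B3LYP-D3(BJ)/def2-SVP in the gas phase that comes to -25.4 kcal/mol. Splitting the climb into parts, the 12.6 kcal/mol of electronic energy to distort partner A, the 9.9 kcal/mol of electronic energy to distort partner B and the electronic interaction energy of -22.1 kcal/mol between them add up to the barrier of 0.4 kcal/mol in electronic energy above the separated molecules at B3LYP-D3(BJ)/def2-SVP in the gas phase. The answer to the opening question of height is a barrier in free energy (harmonic, 1 M) above the separated molecules at ωB97M-V/def2-TZVP//B3LYP-D3(BJ)/def2-SVP in the gas phase that comes to 19.9 kcal/mol. Against this value, the blind forecast of 23.0 kcal/mol for the barrier in free energy (harmonic, 1 M) above the separated molecules at ωB97M-V/def2-TZVP//B3LYP-D3(BJ)/def2-SVP in the gas phase was 3.1 kcal/mol too high.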